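What could the forecaster see? It could see the structures and the bonds that change, and it could see no number of the calculation.

The step is drawn as `C=[CH:8][O:6][NH:3][CH2:2]C>>C/[CH:2]=[NH+:3]\[O-:6].C=[CH2:8]`. In the reactant `C=[CH:8][O:6][NH:3][CH2:2]C`, C2 bears a methyl group and H2 and is joined to N3. N3 is joined to O6, and O6 is joined to C8 of the vinyl group. The products are `C/[CH:2]=[NH+:3]\[O-:6]`, with a positive formal charge on N3 and a negative one on O6, and `C=[CH2:8]`. One bond forms and two break: C8-H2 forms, C2-H2 breaks and C8-O6 breaks. C2-N3 rises to a double bond. The reacting atoms C2, H2, C8, O6 and N3 form a ring of five atoms at the transition state.

What should such a step cost? The forecaster reasoned that electrons would run around this ring. It reasoned that the lone pair on N3 would push into C2 as C2-H2 loosened. It expected the electrons of C8-O6 to end up on O6. The forecaster thought that the lone pair would be the main help to the step. It expected the methyl group on C2 to give further help to the new double bond. Oxygen should be a reasonable partner to leave, since it would end up bound to a cationic nitrogen. The forecaster argued that a carbon-oxygen bond would still have to break in a compact ring. It concluded that the barrier would belong with those of concerted thermal fragmentations and that the lone-pair help would keep it down.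

What should the transition state look like? The forecaster pictured H2 between C2 and C8 with C2-H2 clearly stretched. It expected C8-O6 to be strongly elongated. It concluded that the breaking of the two bonds would be balanced and that the transition state would be central.

How high is the climb? Barriers are counted from the minimum at the reactant end of the path; unless something else is named they are given in electronic energy, in the gas phase, at ωB97M-V/def2-TZVP//B3LYP-D3(BJ)/def2-SVP. Across the whole step the calculation arrives at a 12.3 kcal/mol reaction energy in electronic energy between the minima at the two ends of the path at ωB97M-V/def2-TZVP//B3LYP-D3(BJ)/def2-SVP in the gas phase. The climb to the saddle point comes out as a 66.4 kcal/mol barrier in electronic energy above the minimum at the reactant end of the path at ωB97M-V/def2-TZVP//B3LYP-D3(BJ)/def2-SVP in the gas phase. The blind forecast of 30.0 kcal/mol for the barrier in electronic energy above the minimum at the reactant end of the path at ωB97M-V/def2-TZVP//B3LYP-D3(BJ)/def2-SVP in the gas phase was 36.4 kcal/mol too low.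

What lengths does the saddle point have? The optimised structure is a true saddle point, with a single imaginary frequency of 819i cm-1. Of the stretching of the three forming and breaking bonds in the imaginary mode, C2-H2 makes up 56%. For the bond to the migrating hydrogen, the path begins with a C2-H2 distance of 1.11 Å at the reactant end of the path and reaches a C2-H2 distance of 1.62 Å at the transition state. The forecast of 1.35 Å for C2-H2 was 0.27 Å too short.

The carbon-oxygen bond comes next. Here the path begins with a C8-O6 distance of 1.36 Å at the reactant end of the path and reaches a C8-O6 distance of 1.71 Å at the transition state. The forecast of 1.90 Å for C8-O6 was 0.19 Å too long.

And the bond that H2 makes on arrival? The saddle point has a C8-H2 distance of 1.25 Å, and the path ends with a C8-H2 distance of 1.10 Å at the product end of the path.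

How far has each bond come? Bond orders are Wiberg bond orders in the IAO basis and charges are IAO charges, at B3LYP-D3(BJ)/def2-SVP. For the two bonds that break, the saddle point carries a C2-H2 bond order of 0.29 at the transition state and a C8-O6 bond order of 0.60. The new bond stands at a C8-H2 bond order of 0.65. The two bonds at nitrogen carry a C2-N3 bond order of 1.26 and an N3-O6 bond order of 1.11.

What do the two ends of the breaking carbon-oxygen bond carry? The oxygen goes from a charge of -0.25 e on O6 at the reactant end of the path to a charge of -0.35 e on O6 at the transition state. The carbon goes from a charge of 0.06 e on C8 at the reactant end of the path to a charge of -0.09 e on C8 at the transition state.

Where, then, does the saddle point stand between the two ends? C8-H2 has covered 67% of the way to its product bond order, and C2-H2 has covered 69% of the way to its product bond order. C8-O6 has covered 44% of the way to its product bond order. The breaking of the two bonds is less balanced than forecast, with C2-H2 ahead of C8-O6. On average the three forming and breaking bonds stand at 60% of their change in bond order. The calculation adds a synchronicity of 0.86 at the transition state, and along the path the bonds change in one stage. The blind forecast that the transition state would be central does not hold: the saddle point is late.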